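`C[C:9]1=[C:5](Br)[CH2:4]O[CH2:7]1`

H4-H7 forms, and H4-C4 and C7-H7 break, in the reaction `C[C:9]1=[C:5](Br)[CH2:4]O[CH2:7]1>>C[c:9]1[c:5](Br)[cH:4]o[cH:7]1.[H][H]`. The step drawn here, read from left to right, is a loss of dihydrogen from a five-membered ring (a 1,4-elimination across the ring). The reactant is a dihydrofuran: its ring holds one oxygen atom and one carbon-carbon double bond, and that double bond carries a bromine atom and a methyl group. The bromine atom stands on C5 and the methyl group on C9. C4 and C7 are the two methylene carbons of the ring, each bonded to the ring oxygen; H4 is one of the two hydrogens on C4, and H7 is one of the two on C7. The product side holds two molecules: a furan bearing the bromine atom and the methyl group, and dihydrogen. C4 and C7 each end with one hydrogen. As the furan is drawn with alternating bonds, C4-C5 rises to a double bond, C9-C7 rises to a double bond, and C5-C9 drops to a single bond. The class is one in which one molecule becomes two; everything here is at B3LYP-D3(BJ)/def2-SVP in the gas phase, the geometries and harmonic frequencies too; both reaction energies are taken between the separate, relaxed molecules of the two sides, the reactant side's energy being taken off the product side's. In electronic energy the reaction energy is 16.3 kcal/mol, with zero-point energy 8.6 kcal/mol: this step's correction comes to -7.7 kcal/mol. The correction is a change in zero-point energy, the energy that every vibration keeps even at absolute zero: one molecule ends as two, so some vibrations have turned into free motion, and the product side holds less zero-point energy. Across all classes, over 8,144 computed steps in which one molecule becomes two (none larger than 24 non-hydrogen atoms), the median of the corrections is -3.8 kcal/mol and four in five fall between -5.0 kcal/mol and -2.4 kcal/mol; for any such step of a class not counted here: take 3.8 kcal/mol off its electronic reaction energy; margin 1.4 kcal/mol. Within the class, over 210 counted steps, the correction has its median at -7.7 kcal/mol; -8.9 kcal/mol to -7.6 kcal/mol holds four of five; this step's own correction lies inside that range. For a further step of the class: take 7.7 kcal/mol off its electronic reaction energy to obtain the one with zero-point energy; margin 1.2 kcal/mol, that range's farthest reach from its median; both margins are on the correction between the two kinds of energy, neither on the level's own error. For this step the coarser estimate is 12.5 kcal/mol, the computed value 8.6 kcal/mol: 3.9 kcal/mol away, outside the coarser rule's margin of 1.4 kcal/mol. The class's rule on this step: 16.3 kcal/mol less 7.7 kcal/mol gives 8.6 kcal/mol, which is the computed value to the tenth; on this step the class's rule is the closer of the two.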